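The problem as it is set. Take the reaction `C=C(C)N[C:3](O)=[O:5].[H][H]>>C=C(C)N[CH:3](O)[OH:5]`. How high is the barrier, and what is the reaction energy? For the convention: what follows is electronic energy at B3LYP-D3/TZVP in the gas phase wherever nothing else is named, with each barrier counted from the separate reactants, each as the data set optimised it on its own. The RGD1 data set gives the energies, at B3LYP-D3/TZVP; ours, on the set's geometries, are the bond orders and charges, at B3LYP-D3(BJ)/def2-SVP; the set assigned the saddle point to this reaction with a trained classifier, and it reports no path followed from it at a DFT level.

I read the structures before anything else. One reactant is `C=C(C)N[C:3](=[O:5])O`. Its carbon C3 carries a nitrogen, a hydroxyl group and the doubly bonded oxygen O5. The other reactant is `[H][H]`, nothing but Ha and Hb. The product is a single molecule, `C=C(C)NC(O)O`.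

Which bonds change? I commit to four. C3-Ha forms. O5-Hb forms. Hb-Ha breaks. C3-O5 drops to a single bond. The four reacting atoms are C3, O5, Hb and Ha, so they close a ring of four atoms at the saddle point. That is the kind of transition state I have to picture.

How high should such a ring sit? The forecaster reasoned that the bond between the two hydrogens is strong and nonpolar. It reasoned that a four-membered arrangement is orbitally unfavourable. The forecaster argued that the nitrogen and the hydroxyl oxygen both feed lone-pair density into the double bond, so that the bond to be given up would be stronger than in a plain aldehyde. It thought that C3 would therefore take up a hydride-like hydrogen less willingly. The forecaster judged that the isopropenyl group on nitrogen would offset this only in part. The barrier was expected to lie somewhat above that of a plain aldehyde.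

Now the number. For this case the calculation gives a barrier in electronic energy at B3LYP-D3/TZVP in the gas phase (above the separate reactants, each as the data set optimised it on its own) that comes to 71.2 kcal/mol. On the barrier: the blind forecast of 80.0 kcal/mol for the barrier in electronic energy at B3LYP-D3/TZVP in the gas phase (above the separate reactants, each as the data set optimised it on its own) lies 8.8 kcal/mol over the calculated value.

Next question: what does the ring look like? The forecaster expected the bond between the hydrogens to be substantially stretched but not yet broken. It expected the new bond to carbon to be still long, because the proton-like transfer to oxygen should be further along.

The calculated saddle point shows 1.88 Å for C3-Ha and 1.13 Å for O5-Hb and 1.22 Å for Hb-Ha at the transition state. On the carbon end of the ring: the forecast of 1.55 Å for C3-Ha is 0.33 Å shorter than the calculated value. On the hydrogen pair: the forecast of 1.05 Å for Hb-Ha is 0.17 Å shorter than the calculated value.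

Distances are one measure. I also want shares of change. A word on definitions: charges are IAO charges and bond orders are Wiberg bond orders in the IAO basis, at B3LYP-D3(BJ)/def2-SVP on the data set's geometries. On the two new bonds: C3-Ha has made 24% of its change in bond order at the transition state, and O5-Hb has made 55% of its change in bond order. For the breaking bond, Hb-Ha has made 70% of its change in bond order. Comparing the two new bonds, at the transition state, C3-Ha is less advanced than O5-Hb. Over the whole ring, on average the three forming and breaking bonds stand at 49% of their change in bond order at the transition state, and the transition state is central.

Are the two hydrogens alike at the saddle point? The charges there show Ha with a charge of -0.43 e at the transition state and Hb with a charge of 0.28 e. Their partners are C3 with a charge of 0.61 e and O5 with a charge of -0.58 e. I note the signs and move on.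

One question remains: where does the product stand in energy? The calculation gives a reaction energy of 4.6 kcal/mol in electronic energy at B3LYP-D3/TZVP in the gas phase (between the molecules of the two sides, each as the data set optimised it on its own). For the way back it gives a 66.7 kcal/mol reverse barrier in electronic energy at B3LYP-D3/TZVP in the gas phase (above the product as the data set optimised it on its own).

The answer: a barrier of 71.2 kcal/mol in electronic energy at B3LYP-D3/TZVP in the gas phase (above the separate reactants, each as the data set optimised it on its own); a reaction energy of 4.6 kcal/mol in electronic energy at B3LYP-D3/TZVP in the gas phase (between the molecules of the two sides, each as the data set optimised it on its own).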